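`CC(C)(C)[N@@+:1]1(N)C[CH-:6]1.C=[NH:5]`

Two bonds have to be made and two broken: C6-H5 and C6-N5 form, C6-N1 and N5-H5 break. The reaction as drawn is `CC(C)(C)[N@@+:1]1(N)C[CH-:6]1.C=[NH:5]>>C=[N:5][CH2:6]C[N:1](N)C(C)(C)C`. Three of these four bonds sit on C6, and the remaining one is the bond between N5 and H5.

Reading the left side. One partner is `CC(C)(C)[N@+:1]1(N)[CH-:6]C1`: a three-membered ring made of N1, a methylene carbon and C6. N1 carries the formal plus charge and two substituents outside the ring, a tert-butyl group and an amino group. C6 carries the formal minus charge and one hydrogen. The other partner is `C=[NH:5]`, a methylene end doubly bonded to N5, with H5 on N5.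

Reading the right side, `C=[N:5][CH2:6]C[N:1](N)C(C)(C)C`: the ring is gone, N1 is a neutral nitrogen still holding its tert-butyl and amino groups, and a two-carbon chain links it to N5. C6 is now a methylene carbon, and H5 is its new hydrogen. The double bond to N5 is still drawn double, so N5 has traded H5 for C6.

Open questions for this step. How high is the barrier? Where along the stretch in which the bonds change does the transition state lie? How do the bonds compare there? And do they change together or one after the other?

Bookkeeping: energies are given in electronic energy at B3LYP-D3(BJ)/def2-SVP in the gas phase, unless something else is named, and a barrier is counted from the complex of the two partners. Also, by bond order is meant the Wiberg bond order in the IAO basis.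

Now the path, from the reactant end. Four distances to keep an eye on: the three on C6 and the one between N5 and H5. At 24% of the stretch of the path in which the bonds change the electronic energy at B3LYP-D3(BJ)/def2-SVP in the gas phase is 21.8 kcal/mol above the complex of the two partners, with C6-H5 at 1.52 Å (bond order 0.24), C6-N5 at 2.45 Å (0.19), C6-N1 at 1.95 Å (0.47), N5-H5 at 1.09 Å (0.68).

Next, look for the top of the climb. The transition state lies at 42% of the stretch of the path in which the bonds change, and judged by how far the bond changes have come, the transition state is central. What do the four bonds look like at that saddle point? At 42% of the stretch of the path in which the bonds change the electronic energy at B3LYP-D3(BJ)/def2-SVP in the gas phase is 26.8 kcal/mol above the complex of the two partners, with C6-H5 at 1.26 Å (bond order 0.55), C6-N5 at 2.32 Å (0.42), C6-N1 at 2.06 Å (0.31), N5-H5 at 1.30 Å (0.38). Of the two new bonds on C6, which has come further? C6-H5 is further along than C6-N5 at the transition state. And the ring bond against C6-N5? C6-N1 is further along than C6-N5 at the transition state.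

How high is that saddle point? The calculation gives a barrier in electronic energy above the complex of the two partners at B3LYP-D3(BJ)/def2-SVP in the gas phase that comes to 26.8 kcal/mol. Beside it stands a barrier in electronic energy above the complex of the two partners at ωB97M-V/def2-TZVP//B3LYP-D3(BJ)/def2-SVP in the gas phase that comes to 32.7 kcal/mol.

Then the sequence. Along the path the bonds change in one stage, and along the path C6-N5 lags behind C6-N1. For that pair, the positions on the stretch are worth writing down: C6-N1 is half changed at 29% of the stretch of the path in which the bonds change, and C6-N5 is half changed at 50% of that stretch.

Then go on along the stretch and look once more at the same four distances. At 96% of the stretch of the path in which the bonds change the electronic energy at B3LYP-D3(BJ)/def2-SVP in the gas phase is 27.3 kcal/mol below the complex of the two partners, with C6-H5 at 1.10 Å (bond order 0.96), C6-N5 at 1.97 Å (0.83), C6-N1 at 2.31 Å (0.06), N5-H5 at 2.33 Å (0.00). At 96% of that stretch the path is not yet at its end: the energy there lies 40.9 kcal/mol above the minimum at the product end of the path. For the step as a whole the calculation finds a -68.2 kcal/mol reaction energy in electronic energy between the minima at the two ends of the path at B3LYP-D3(BJ)/def2-SVP in the gas phase.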